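I start with what is drawn. The first molecule is `COC(=O)[CH:2]=[N+:4]=[N-:5]`. C2 carries one hydrogen and a methyl ester group. C2 is joined to N4, and N4 to the terminal N5. N4 is drawn with a positive formal charge, N5 with a negative one. The second molecule is `CN(C)[CH:9]=[CH2:3]`. C9 carries the dimethylamino group. C3 is a plain methylene end.

Now the product, `COC(=O)[C@H:2]1[N:4]=[N:5][CH2:3][C@@H:9]1N(C)C`. I compare atom by atom. C2-C9 forms. N5-C3 forms. Two new bonds, then, and nothing breaks outright. C9-C3 drops to a single bond. C2-N4 drops to a single bond as well. The ester-bearing carbon and the amine-bearing carbon end up as neighbours in the product. I commit to that connectivity and move on.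

At the saddle point the reacting atoms C2, N4, N5, C3 and C9 form a ring of five atoms, and the ester carbonyl group is s-trans to the reacting C2-N4 double bond. The geometries of the saddle point and of the minima on both sides were optimised at B3LYP-D3(BJ)/def2-SVP. Every other level I look at is a single point on those geometries.

My questions are plain. How high is the barrier at the geometry's own level? What does each of the other levels give for this same saddle point? By how much does each differ from the geometry's own level?

I fix the convention before any energy: what follows is electronic energy at B3LYP-D3(BJ)/def2-SVP in the gas phase wherever nothing else is named, with each barrier counted from the separated molecules.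

The optimisation level comes first, and the calculation finds a barrier of 16.0 kcal/mol in electronic energy above the separated molecules at B3LYP-D3(BJ)/def2-SVP in the gas phase. I take the remaining levels one functional after another. Next I note a barrier of 21.8 kcal/mol in electronic energy above the separated molecules at B3LYP/6-31G(d)//B3LYP-D3(BJ)/def2-SVP in the gas phase. Then comes a barrier of 19.0 kcal/mol in electronic energy above the separated molecules at B3LYP-D3(BJ)/def2-TZVP//B3LYP-D3(BJ)/def2-SVP in the gas phase. Turning to the next family, I have a barrier of 17.6 kcal/mol in electronic energy above the separated molecules at M06-2X/6-31G(d)//B3LYP-D3(BJ)/def2-SVP in the gas phase. Its partner is a barrier of 23.0 kcal/mol in electronic energy above the separated molecules at M06-2X/def2-TZVP//B3LYP-D3(BJ)/def2-SVP in the gas phase. The list of barriers closes with a barrier of 17.5 kcal/mol in electronic energy above the separated molecules at PBE0-D3(BJ)/def2-TZVP//B3LYP-D3(BJ)/def2-SVP in the gas phase.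

Now the shifts against the geometry's own level, in the same order. To begin, going from B3LYP-D3(BJ)/def2-SVP to B3LYP/6-31G(d)//B3LYP-D3(BJ)/def2-SVP, in electronic energy in the gas phase, raises the barrier, counted from the separated molecules, by 5.8 kcal/mol. Then going from B3LYP-D3(BJ)/def2-SVP to B3LYP-D3(BJ)/def2-TZVP//B3LYP-D3(BJ)/def2-SVP, in electronic energy in the gas phase, raises the barrier, counted from the separated molecules, by 3.0 kcal/mol. Next, going from B3LYP-D3(BJ)/def2-SVP to M06-2X/6-31G(d)//B3LYP-D3(BJ)/def2-SVP, in electronic energy in the gas phase, raises the barrier, counted from the separated molecules, by 1.6 kcal/mol. After that, going from B3LYP-D3(BJ)/def2-SVP to M06-2X/def2-TZVP//B3LYP-D3(BJ)/def2-SVP, in electronic energy in the gas phase, raises the barrier, counted from the separated molecules, by 7.0 kcal/mol. Finally, going from B3LYP-D3(BJ)/def2-SVP to PBE0-D3(BJ)/def2-TZVP//B3LYP-D3(BJ)/def2-SVP, in electronic energy in the gas phase, raises the barrier, counted from the separated molecules, by 1.5 kcal/mol.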